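Problem as set. Take the one-step rearrangement `C=[C:8]=[C:2](N)[CH:6]1C[CH2:7]1>>C=[C:8]1[C:2](N)=[CH:6]C[CH2:7]1`, in which the single reactant `C=C=C(N)C1CC1` gives the single product `C=C1CCC=C1N`. How high is the barrier, and what is the reaction energy? The convention for the answer: the level is B3LYP-D3/TZVP in the gas phase and the energies are given in electronic energy, unless something else is named; a barrier is counted from the reactant as the data set optimised it on its own. The energies are the RGD1 data set's own, at B3LYP-D3/TZVP; the set assigned the saddle point to this reaction with a trained classifier and reports no path followed from it at a DFT level; bond orders and charges are ours, at B3LYP-D3(BJ)/def2-SVP on the data set's geometries. The data set lists this step in the opposite direction: the side told here as the reactant is the one that it lists as the product, and the barrier told here is counted from the data set's own energies of the saddle point and of that side.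

Solution. I read the drawings before touching any number. The reactant has a three-membered ring whose carbon C6 hangs on C2. C2 carries the amino group and is doubly bonded to C8, and C8 is the middle carbon of the cumulated pair of double bonds, with a terminal methylene group on its other side. C7 is one of the two methylene carbons of the small ring. In the product C7 is bonded to C8, and a five-membered ring has appeared that holds C8, C2, C6, one unlabelled methylene carbon and C7. The terminal methylene group stays outside that ring.

Which bonds change, then? C7-C6 breaks. C7-C8 forms. C2-C8 drops to a single bond. C2-C6 rises to a double bond. The four reacting atoms C7, C6, C2 and C8 make a ring of four at the transition state, so in bookkeeping terms C7 is handed from one end of the three-carbon unit C6, C2, C8 to the other end.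

What kind of transition state would one picture from this alone? The forecaster reasoned that a shift of this type should go by a saddle point with radical-like character and weak bonding to C7 on both sides. It reasoned that the fragment left on C6 would be conjugated with the C2 to C8 double bond, so that the developing character at C6 would be shared with C8. The forecaster thought the amino group on C2 would stabilise that arrangement, which should bring the barrier down. It also expected the conversion of the cumulated double bonds into a conjugated product to add a thermodynamic pull. Against that, the forecaster argued that a carbon-carbon bond would be largely given up while the new one gave little back, so that the cost should remain appreciable. For the geometry it expected C7-C6 to be stretched beyond any ordinary single bond, and it expected C7-C8 to be the longer of the two.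

Now the geometry. The calculation gives lengths of 2.10 Å for C7-C6 and 2.46 Å for C7-C8 at the transition state. On the breaking bond: the forecast of 2.15 Å for C7-C6 came out 0.05 Å too long, which counts as a hit. On the forming bond: the forecast of 2.35 Å for C7-C8 came out 0.11 Å too short, which counts as a hit.

How much bonding is there at these distances? A note on definitions for later: the bond orders are of Wiberg's kind, in the IAO basis and the charges are IAO charges, at B3LYP-D3(BJ)/def2-SVP on the data set's geometries. The calculation finds C7-C6 with a bond order of 0.52 at the transition state and C7-C8 with a bond order of 0.33. The two bonds of the three-carbon unit come out as C2-C8 with a bond order of 1.49 and C2-C6 with a bond order of 1.27. In terms of share of change, C7-C6 has made 46% of its change in bond order, and C7-C8 has made 32% of its change in bond order. For the pair as a whole, on average the two forming and breaking bonds stand at 39% of their change in bond order. As for its position, the saddle point is early.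

Is charge piling up anywhere among the three carbons that trade partners? The calculation puts C7 with a charge of -0.25 e at the transition state, C8 with a charge of -0.11 e and C6 with a charge of -0.16 e.

Now the energies. For the height of the saddle point the calculation gives a 49.5 kcal/mol barrier in electronic energy at B3LYP-D3/TZVP in the gas phase (above the reactant as the data set optimised it on its own). On the barrier: the blind forecast of 36.0 kcal/mol for the barrier in electronic energy at B3LYP-D3/TZVP in the gas phase (above the reactant as the data set optimised it on its own) came out 13.5 kcal/mol too low. For the balance between the two sides the calculation gives a reaction energy of -40.7 kcal/mol in electronic energy at B3LYP-D3/TZVP in the gas phase (between the molecules of the two sides, each as the data set optimised it on its own). The way back, from the five-membered ring, has a reverse barrier in electronic energy at B3LYP-D3/TZVP in the gas phase (above the product as the data set optimised it on its own) that comes to 90.3 kcal/mol.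

The answer: a barrier of 49.5 kcal/mol in electronic energy at B3LYP-D3/TZVP in the gas phase (above the reactant as the data set optimised it on its own); a reaction energy of -40.7 kcal/mol in electronic energy at B3LYP-D3/TZVP in the gas phase (between the molecules of the two sides, each as the data set optimised it on its own).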